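Start with what is drawn. The diene `Cl/[CH:4]=[CH:3]/[CH:7]=[CH2:2]` is a four-carbon chain from C4 to C2, with a chlorine on C4 and an unsubstituted methylene end at C2. The other partner, `O=C/[CH:6]=[CH:1]/c1ccco1`, has its reacting double bond between C6 and C1. C6 bears the aldehyde group and C1 bears a furan ring. To reach `O=C[C@H:6]1[C@H:4](Cl)[CH:3]=[CH:7][CH2:2][C@@H:1]1c1ccco1`, two new bonds are needed: C2-C1 forms and C4-C6 forms. Inside the diene, C2-C7 drops to a single bond, C3-C4 drops to a single bond, and C7-C3 rises to a double bond. C1-C6 drops to a single bond as well. The product is a cyclohexene in which the chlorine-bearing carbon and the aldehyde-bearing carbon are neighbours. The path studied is the exo one, and its reacting atoms form a ring of six atoms.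

How high would one place the climb from the drawings alone? The forecaster reasoned that chlorine gives to and takes from the diene at once, so that the diene should be only weakly activated. It thought the enal partner to be held back somewhat by its furan ring. For a pair of this kind the forecaster expected a barrier of the ordinary thermal sort. For the energy released, the forecaster reasoned that two pi bonds would turn into two sigma bonds. It expected that gain to be trimmed by the enal giving up its conjugation with the aldehyde group and the furan ring, and by the substituents ending up side by side on the new ring.

Now to the computed values, and a convention comes before any energy: the level is ωB97M-V/def2-TZVP//B3LYP-D3(BJ)/def2-SVP in the gas phase and the energies are given in electronic energy, unless something else is named; a barrier is counted from the separated molecules. For this saddle point the calculation finds an 18.8 kcal/mol barrier in electronic energy above the separated molecules at ωB97M-V/def2-TZVP//B3LYP-D3(BJ)/def2-SVP in the gas phase. On the height of the climb: the blind forecast of 22.5 kcal/mol for the barrier in electronic energy above the separated molecules at ωB97M-V/def2-TZVP//B3LYP-D3(BJ)/def2-SVP in the gas phase came out 3.7 kcal/mol too high. The product side is reached with a reaction energy in electronic energy between the separate, relaxed molecules of the two sides at ωB97M-V/def2-TZVP//B3LYP-D3(BJ)/def2-SVP in the gas phase that comes to -39.9 kcal/mol. The blind forecast of -27.0 kcal/mol for the reaction energy in electronic energy between the separate, relaxed molecules of the two sides at ωB97M-V/def2-TZVP//B3LYP-D3(BJ)/def2-SVP in the gas phase came out 12.9 kcal/mol too high.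

The same saddle point carries other values of the barrier once the method is changed. Side by side, on the geometries optimised at B3LYP-D3(BJ)/def2-SVP, the saddle point's and those of the minima on both sides, the barrier in electronic energy above the separated molecules in the gas phase comes to 12.8 kcal/mol at B3LYP-D3(BJ)/def2-SVP, 15.8 kcal/mol at M06-2X/6-311+G(d,p), 14.6 kcal/mol at M06-2X/6-31G(d), 18.8 kcal/mol at ωB97X-D/6-311+G(d,p) and 18.8 kcal/mol at ωB97M-V/def2-TZVP. Measured against the method that supplied the geometries, going from B3LYP-D3(BJ)/def2-SVP to M06-2X/6-31G(d)//B3LYP-D3(BJ)/def2-SVP, in electronic energy in the gas phase, raises the barrier, counted from the separated molecules, by 1.7 kcal/mol. With the bigger basis, going from B3LYP-D3(BJ)/def2-SVP to M06-2X/6-311+G(d,p)//B3LYP-D3(BJ)/def2-SVP, in electronic energy in the gas phase, raises the barrier, counted from the separated molecules, by 3.0 kcal/mol. Likewise, going from B3LYP-D3(BJ)/def2-SVP to ωB97X-D/6-311+G(d,p)//B3LYP-D3(BJ)/def2-SVP, in electronic energy in the gas phase, raises the barrier, counted from the separated molecules, by 6.0 kcal/mol.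

The surroundings are the remaining setting. For toluene, going from the gas phase to a conductor-like polarizable continuum model of toluene at B3LYP-D3(BJ)/def2-SVP, in electronic energy, raises the barrier, counted from the separated molecules, by 1.2 kcal/mol, and going from the gas phase to the SMD (solvation model based on density) continuum model of toluene at B3LYP-D3(BJ)/def2-SVP, in electronic energy, raises the barrier, counted from the separated molecules, by 1.6 kcal/mol. For acetonitrile, going from the gas phase to a conductor-like polarizable continuum model of acetonitrile at B3LYP-D3(BJ)/def2-SVP, in electronic energy, raises the barrier, counted from the separated molecules, by 2.4 kcal/mol, and going from the gas phase to the SMD (solvation model based on density) continuum model of acetonitrile at B3LYP-D3(BJ)/def2-SVP, in electronic energy, raises the barrier, counted from the separated molecules, by 2.2 kcal/mol.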